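`CO[C:6]1=[N:7][C@H:3](COC(C)=O)[CH2:9]1>>CO[C:6](/[N:7]=[CH:3]/COC(C)=O)=[CH2:9]`

`CO[C:6]1=[N:7][C@H:3](C2OCCO2)[CH2:9]1>>CO[C:6](/[N:7]=[CH:3]/C1OCCO1)=[CH2:9]`

The two reactions shown share their class: either one, taken from left to right as drawn, is a four-electron ring opening of a 1-azetine.

Same in both, the acetoxymethyl member and the 1,3-dioxolan-2-yl member: the left-hand side is a four-membered ring with a methoxy group on one ring carbon. Ring atoms, going round: C6 carries the methoxy group and has a double bond to N7; N7 has a single bond to C3; C3 has a single bond to C9; C9 is a methylene carbon with a single bond back to C6. The right-hand side has no azetine ring: in its place is an open chain running from the methylene carbon C9 through C6 and N7 to C3. Bond changes, told once for both members: C9-C3 breaks. C9-C6 rises to a double bond. N7-C3 rises to a double bond. C6-N7 drops to a single bond. No bond appears between atoms that are unconnected on the left. The one changed group is the one on C3. The acetoxymethyl member has a methylene carbon there, bearing the oxygen of the acetoxy unit; the 1,3-dioxolan-2-yl member has the dioxolane ring carbon that stands between two oxygens. In both members and on both sides the group sits directly on C3, one of the atoms whose bonds change; the oxygens of the group stand further off.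

Lower means further towards the negative; at 1.0 kcal/mol or less apart, two reaction energies are too close to call; one definition serves both members: right-hand side less left-hand side, taken between the reactant and the product, each at its lowest located minimum; structures are not part of the comparison: reactants and products are the gas-phase ones in both media; the reaction energies compared are electronic ones, from the single level B3LYP-D3(BJ)/def2-SVP.

For the reaction energy in the gas phase the calculation returns 1.0 kcal/mol for the acetoxymethyl member and 4.5 kcal/mol for the 1,3-dioxolan-2-yl member: a difference of 3.5 kcal/mol, and the acetoxymethyl member lies lower.

In a conductor-like polarizable continuum model of acetonitrile the reaction energy of the acetoxymethyl member is 0.5 kcal/mol and that of the 1,3-dioxolan-2-yl member 4.5 kcal/mol, so that the acetoxymethyl member lies 4.0 kcal/mol lower.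

The difference, the 1,3-dioxolan-2-yl member's reaction energy less the acetoxymethyl member's, is itself a reaction energy: that of a formal exchange, the 1,3-dioxolan-2-yl member's reaction run forwards and the acetoxymethyl member's run backwards.

Putting the conductor-like model of acetonitrile in place of the gas phase shifts the acetoxymethyl member's reaction energy by -0.5 kcal/mol and the 1,3-dioxolan-2-yl member's by 0.0 kcal/mol; the difference reads +3.5 kcal/mol in the gas phase and +4.0 kcal/mol in the conductor-like model of acetonitrile and so changes by 0.5 kcal/mol.

For this class the count runs over 313 pairs, which draw on 264 reactions: 0.4 kcal/mol is the median size of a difference's change, 0.9 kcal/mol that of a reaction energy's shift; in eight pairs out of ten the change is 0.8 kcal/mol or less; a lower member is named in the gas phase in 232 pairs; in the conductor-like model of acetonitrile that member stays lower in 218, gives way in none, and the call is too close in 14; this pair is part of that count.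

For a pair of the class that was not counted, take the difference in the conductor-like model of acetonitrile to be its value in the gas phase: within 0.8 kcal/mol of that value eight times out of ten; in 218 of the 232 ranked pairs the lower member stays the same; single reaction energies are shifted at least twice as much, 0.9 kcal/mol against 0.4 kcal/mol in the median; the 0.8 kcal/mol reflects how the differences scatter, not how accurate the continuum model is.

This pair's own difference changes by 0.5 kcal/mol between the two settings, within the rule's 0.8 kcal/mol; the ranking is the same both times: the acetoxymethyl member lies lower in the gas phase and in the conductor-like model of acetonitrile.

How often such an estimate holds was counted on some computed cases of the class; for further cases it may hold less often.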